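`C=C/[CH:7]=[CH:5]\[CH:1]=[CH:3]/[CH2:4]C(OC)OC>>C=C[CH2:7]/[CH:5]=[CH:1]\[CH:3]=[CH:4]\C(OC)OC`

`C=C/[CH:7]=[CH:5]\[CH:1]=[CH:3]/[CH2:4]c1ccoc1>>C=C[CH2:7]/[CH:5]=[CH:1]\[CH:3]=[CH:4]\c1ccoc1`

As drawn, from left to right, either reaction is a [1,5]-sigmatropic hydrogen shift.

In both reactions the reactant is an open-chain triene with a backbone of seven carbons. A terminal vinyl group stands on C7, C5-C7 and C3-C1 are double bonds, and C1-C5 is the single bond between them. C3-C4 links this unit to the saturated carbon C4, which carries H4, a second hydrogen and the varied group. H4 migrates along the chain from C4 to C7: the H4-C4 bond breaks and the H4-C7 bond forms. In the same step C5-C7 and C3-C1 each drop to a single bond, while C1-C5 and C3-C4 each rise to a double bond. The one group that is changed sits directly on C4, a reacting atom that loses its bond to H4. In the dimethoxymethyl member this group is a saturated carbon carrying two methoxy groups and one hydrogen. In the 3-furyl member it is a five-membered ring of four carbons and one oxygen, joined through a ring carbon one atom removed from the oxygen. Each product is a conjugated diene running through C5, C1, C3 and C4, with the varied group on C4. C7 is now a saturated carbon that bears the former H4, a second hydrogen and the intact vinyl group.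

Every barrier below is an electronic energy in the gas phase; either member's barrier starts from the reactant at its lowest located minimum; the energies at both levels rest on the geometries optimised at B3LYP-D3(BJ)/def2-SVP; gaps of 1.0 kcal/mol or less are left uncalled. The barriers at B3LYP/def2-SVP are 41.6 kcal/mol for the dimethoxymethyl member and 39.3 kcal/mol for the 3-furyl member; between the two lies a gap of 2.3 kcal/mol, the 3-furyl member being the lower. At B3LYP-D3(BJ)/def2-SVP the calculation gives 39.3 kcal/mol for the dimethoxymethyl member and 36.4 kcal/mol for the 3-furyl member: the 3-furyl member has the lower barrier, by 2.9 kcal/mol. The barriers move by -2.3 kcal/mol for the dimethoxymethyl member and by -2.9 kcal/mol for the 3-furyl member between B3LYP/def2-SVP and B3LYP-D3(BJ)/def2-SVP; with its sign, as the 3-furyl member's barrier less the dimethoxymethyl member's, the gap reads -2.3 kcal/mol and then -2.9 kcal/mol: a move of 0.6 kcal/mol. Taking the counted pairs of the class together, 243 pairs of 139 reactions, a gap moves by 0.3 kcal/mol in the median where a barrier moves by 2.5 kcal/mol (sizes alone), and by 0.8 kcal/mol or less in eight pairs of ten; 113 of the pairs have a gap that is called at B3LYP/def2-SVP: at B3LYP-D3(BJ)/def2-SVP the order is kept in 99 of these, turned round in 1 and too close to call in 13; this pair is one of those counted. When a further pair of the class is taken up, the estimate of the gap at B3LYP-D3(BJ)/def2-SVP is the gap at B3LYP/def2-SVP, to within 0.8 kcal/mol in eight cases of ten; the barriers themselves move at least twice as far: 2.5 kcal/mol in the median against 0.3 kcal/mol; what is counted is what the change of level does to a pair's gap, not the error of either level. For this pair the gap's move is 0.6 kcal/mol: within the 0.8 kcal/mol that covers eight cases of ten; the 3-furyl member has the lower barrier at B3LYP/def2-SVP and at B3LYP-D3(BJ)/def2-SVP alike: the order holds.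

How often such an estimate holds was counted on some computed cases of the class; for further cases it may hold less often.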